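Bonds to make in `CC[C:7]#[N+:9][O-:4].O=C1C=CC(=O)[CH:3]=[C:8]1F>>CC[C:7]1=[N:9][O:4][C@@H:3]2C(=O)C=CC(=O)[C@:8]12F`: C7-C8 and O4-C3. As drawn, from left to right, this step is a 1,3-dipolar cycloaddition of a nitrile oxide to an alkene.

The nitrile oxide `CC[C:7]#[N+:9][O-:4]` brings three reacting atoms in a row: C7, N9 and O4. C7 carries an ethyl group and is triple-bonded to N9. N9 bears the formal positive charge, and O4, bonded to N9, bears the formal negative charge.

The alkene partner `O=C1C=CC(=O)[C:8](F)=[CH:3]1` is a benzoquinone with one fluorine: a six-membered ring with two carbonyl groups across the ring from each other and two carbon-carbon double bonds. The one that reacts is C3-C8. C3 carries one hydrogen, C8 carries the fluorine, and each is bonded to one of the carbonyl carbons. The other double bond, between two unlabelled ring carbons with one hydrogen each, stays as drawn, and so do both carbonyl groups.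

Note the pairing of the ends: C7, with its ethyl group, bonds to C8, the carbon with the fluorine, and O4 bonds to C3, the carbon with the hydrogen. C7-N9 changes from a triple bond to a double bond, C3-C8 drops to a single bond, and the formal charges on N9 and O4 are gone.

What is new in `CC[C:7]1=[N:9][O:4][C@@H:3]2C(=O)C=CC(=O)[C@:8]12F`: a ring of five atoms, C7, N9, O4, C3 and C8, sharing C3-C8 with the six-membered ring. C3 now bears O4 beside its hydrogen, C8 bears C7 beside its fluorine, and both are drawn as defined stereocentres.

Gas phase, electronic energies, barriers from the separated molecules; the geometries come from B3LYP-D3(BJ)/def2-SVP. The barrier of this step: 15.3 kcal/mol at B3LYP/def2-SVP; 6.1 kcal/mol at B3LYP-D3(BJ)/def2-SVP; the move, -9.2 kcal/mol. The 1,453 steps of its class computed alike show -7.7 kcal/mol in the median for that change, eight of ten between -9.1 kcal/mol and -6.3 kcal/mol: this step lies under the lower end of that span. In eight of ten or more of these steps the class's median, added to the barrier at B3LYP/def2-SVP, gave the barrier at B3LYP-D3(BJ)/def2-SVP to within 1.4 kcal/mol: on a next step of the class computed alike allow for that much. For this step the sum did not come within the allowance: 7.6 kcal/mol, 1.5 kcal/mol from its barrier at B3LYP-D3(BJ)/def2-SVP.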